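You are looking at `C[C:6](=O)[N:4](C)[C:5]1(C)C[CH:3]1C>>C[C:6](=O)[CH:3](C)C/[C:5](C)=[N:4]\C`, and the groups on the reacting atoms can be read straight off it: N4 carries a methyl group, C6 a carbonyl oxygen and a methyl group, C5 a methyl group, and C3 a methyl group and a hydrogen. A carbon-carbon bond forms, a carbon-carbon bond breaks, a carbon-nitrogen bond breaks and a carbon-nitrogen single bond becomes a double bond: this step and the other members of its class, steps that start from one molecule, taken from two public data sets and computed anew, share this pattern of bonds. For the class it counts which bonds change and which of them share an atom, nothing else in the molecule; no member has more than 10 non-hydrogen atoms.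

What is the reactant? It is a tertiary amide whose nitrogen, N4, is bonded directly to a cyclopropane ring. Three carbons make up that ring: C5, C3 and a methylene carbon bonded to both. Where does C6 stand in relation to C3? C6 is the carbonyl carbon of the acetyl group on N4, and the path from C6 to C3 runs through N4 and C5.

How many bonds are broken? Two. C5-C3 breaks and the ring opens. N4-C6 breaks and the acetyl group parts from nitrogen. One new bond forms: C3-C6 puts that acetyl group on carbon. C5-N4 rises to a double bond. At the saddle point the reacting atoms C3, C6, N4 and C5 form a ring of four atoms.

What is new in the product? It is an open chain with a ketone and an imine in it. The ketone carbon C6 now bears C3, C3 now bears the acetyl group, and C5 and N4 now share the double bond of the imine.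

Electronic energies in the gas phase, barriers from the minimum at the reactant end of the path; both levels on geometries from B3LYP-D3(BJ)/def2-SVP. This step's barrier reads 79.8 kcal/mol at B3LYP/def2-SVP and 78.9 kcal/mol at B3LYP-D3(BJ)/def2-SVP, a move by -0.9 kcal/mol. Of its class 162 steps are computed alike: for them that move has a median of -0.6 kcal/mol, and eight of ten lie between -1.7 kcal/mol and +0.2 kcal/mol: this step lies inside that span. A median move of -0.6 kcal/mol is less than the scatter around it: the allowance counts for more than the median; what carries over to a next step computed alike is the barrier at B3LYP/def2-SVP plus the class's median, with an allowance of 1.1 kcal/mol, as an estimate of the barrier at B3LYP-D3(BJ)/def2-SVP: in the class itself that held for eight of ten or more of the steps. Left as it stands, this step's 79.8 kcal/mol at B3LYP/def2-SVP lies 0.9 kcal/mol from its barrier at B3LYP-D3(BJ)/def2-SVP; once the median is added the distance is 0.3 kcal/mol (the sum: 79.2 kcal/mol): within the allowance. This step is itself among the 162 steps counted.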